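We have four bonds to settle in `CO[NH2+:4]/[C:7](=C/[Si](C)(C)C)[O-:5].[OH2:2]>>CO[NH:4]/[C:7](=C/[Si](C)(C)C)[OH:5].[OH2:2]`: H4-O2 and O5-H2 form, H4-N4 and O2-H2 break. The step drawn here, read from left to right, is a proton transfer step of an addition of a nitrogen nucleophile to a heterocumulene (the proton moves in the zwitterion over one relay molecule). Partner A is `CO[NH2+:4]/[C:7]([O-:5])=C/[Si](C)(C)C`, which bears H4, N4, O5 and C7, and partner B is `[OH2:2]`, which bears O2 and H2.

Let us read the left side slowly. N4 carries H4, a second hydrogen and a methoxy group, and it bears the formal positive charge. C7 is bonded to N4 and to O5, and O5 bears the formal negative charge. The carbon double-bonded to C7 holds the trimethylsilyl group. Now the right side: N4 keeps one hydrogen, O5 holds the former H2, and O2 ends up with the former H4 in place of H2. O2 is the one atom that both takes a hydrogen and gives one up.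

That leaves us with questions for the saddle point. How long are the four bonds there? Where does each of the two moving hydrogens stand?

The optimised saddle point has 1.33 Å for H4-O2 and 1.19 Å for O5-H2 and 1.20 Å for H4-N4 and 1.25 Å for O2-H2 at the transition state, with a single imaginary frequency of 1375i cm-1. As a yardstick for the two bonds that break, we put beside these H4-N4 at 1.04 Å at the reactant end of the path and O2-H2 at 0.99 Å.

Bond orders are Wiberg bond orders in the IAO basis, at B3LYP-D3(BJ)/ma-def2-SVP (with p functions on hydrogen). How far has each bond come? For the hydrogen H4, H4-O2 stands at 35% of its change in bond order at the transition state, and H4-N4 stands at 32% of its change in bond order. H4-O2 and H4-N4 are about equally far along at the transition state. For the hydrogen H2, O5-H2 stands at 56% of its change in bond order at the transition state, and O2-H2 stands at 54% of its change in bond order. Comparing the two hydrogens, at the transition state, H4-N4 is less advanced than O2-H2. Along the path O5-H2 and O2-H2 change together. On average the four forming and breaking bonds stand at 44% of their change in bond order at the transition state. Where does that place the saddle point between the two ends, and in how many stages do the bonds change? The saddle point is central, and along the path the bonds change in one stage.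

Now we turn to the energies. Unless something else is named, barriers are counted from the separated molecules and given in electronic energy, in a conductor-like polarizable continuum model of water, at ωB97M-V/def2-TZVP//B3LYP-D3(BJ)/ma-def2-SVP (with p functions on hydrogen); the geometries were optimised in that medium too. What does it cost to bend each partner into its shape at the saddle point, and which partner pays more? The electronic distortion energy of partner B at B3LYP-D3(BJ)/ma-def2-SVP (with p functions on hydrogen) in a conductor-like polarizable continuum model of water, 27.1 kcal/mol, is larger than that of partner A, 16.1 kcal/mol. How strongly do the two bent partners then attract each other? Their contact is worth an electronic interaction energy of -41.3 kcal/mol between the two distorted partners at the transition state at B3LYP-D3(BJ)/ma-def2-SVP (with p functions on hydrogen) in a conductor-like polarizable continuum model of water.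

How high is the barrier? The calculation gives a barrier that comes to 3.9 kcal/mol in electronic energy above the separated molecules at ωB97M-V/def2-TZVP//B3LYP-D3(BJ)/ma-def2-SVP (with p functions on hydrogen) in a conductor-like polarizable continuum model of water. And where does the step end, with the former H2 on O5 and the former H4 on O2? We arrive at a -10.3 kcal/mol reaction energy in electronic energy between the separate, relaxed molecules of the two sides at ωB97M-V/def2-TZVP//B3LYP-D3(BJ)/ma-def2-SVP (with p functions on hydrogen) in a conductor-like polarizable continuum model of water.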